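Question: for the step `C[C:8](=O)[OH:9].C[C@@H:5]1O[C:7]1=O>>C[C:8](=O)[C@H:5](C)O[C:7](=O)[OH:9]`, how high is the barrier and what does the transition state look like?

The forecaster reasoned that this would be a four-centre exchange of bonds, with C5, C8, O9 and C7 in one cyclic array. It reasoned that C8 would attack C5 as C5-C7 opened and that O9 would move from C8 to C7. The forecaster judged such a four-membered arrangement to be costly in itself, since the orbitals could not all align well. The forecaster thought that opening the three-membered ring would ease the step. It argued that a carboxyl carbon would be a poor nucleophile and that its bond to the hydroxyl oxygen would be strong. It concluded that the barrier would stand well above that of a simple ring opening by an oxygen nucleophile. The forecaster reasoned that carbon-carbon bond formation would lag, so C5-C8 should still be long at the transition state. It expected C7-O9 to be the shorter of the two, since the oxygen would already be close to the electrophilic carbonyl carbon. It expected a central transition state, with the ring opening set against a demanding geometry.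

Now to the calculation, starting from the structures. In it, partner A is `C[C@@H:5]1O[C:7]1=O`, which bears C5 and C7, and partner B is `C[C:8](=O)[OH:9]`, which bears C8 and O9. Partner A is a three-membered ring of C5, C7 and one oxygen, with a methyl group on C5 and a carbonyl oxygen on C7. Partner B carries a methyl group, a carbonyl oxygen and the hydroxyl oxygen O9 on C8. C5-C7 breaks in partner A and C8-O9 breaks in partner B, and C5-C8 and C7-O9 form between them. In the product, C8 keeps its methyl group and carbonyl oxygen and is bonded to C5. C7 there carries O9 as a hydroxyl group, a carbonyl oxygen and the former ring oxygen.

What follows is electronic energy at M06-2X/def2-TZVP on geometries from B3LYP-D3(BJ)/def2-SVP in the gas phase wherever nothing else is named, with each barrier counted from the complex of the two partners. Between the two ends of the step the calculation places a -26.4 kcal/mol reaction energy in electronic energy between the minima at the two ends of the path at M06-2X/def2-TZVP//B3LYP-D3(BJ)/def2-SVP in the gas phase. Across the frontier orbitals, the gap from the HOMO of partner A to the LUMO of partner B at B3LYP-D3(BJ)/def2-SVP, 7.8 eV, is larger than the gap from the HOMO of partner B to the LUMO of partner A at B3LYP-D3(BJ)/def2-SVP, 7.5 eV. The price of deforming the two molecules comes next. The 46.9 kcal/mol of electronic energy to distort partner A, the 42.1 kcal/mol of electronic energy to distort partner B and the electronic interaction energy of -27.7 kcal/mol between them add up to the barrier of 61.3 kcal/mol in electronic energy above the separated molecules at B3LYP-D3(BJ)/def2-SVP in the gas phase. Between the partners, the electronic distortion energy of partner B at B3LYP-D3(BJ)/def2-SVP in the gas phase, 42.1 kcal/mol, is smaller than that of partner A, 46.9 kcal/mol. The step itself has a barrier of 69.7 kcal/mol in electronic energy above the complex of the two partners at M06-2X/def2-TZVP//B3LYP-D3(BJ)/def2-SVP in the gas phase; the blind forecast of 58.0 kcal/mol for the barrier in electronic energy above the complex of the two partners at M06-2X/def2-TZVP//B3LYP-D3(BJ)/def2-SVP in the gas phase lies 11.7 kcal/mol under the calculated value.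

The saddle point has a single imaginary frequency of 550i cm-1. Its geometry comes bond by bond. The optimised structure has C5-C8 measuring 2.36 Å at the transition state; the forecast of 2.10 Å for C5-C8 is 0.26 Å shorter than the calculated value. Next comes C5-C8 measuring 1.54 Å at the product end of the path. For the other new bond, the saddle point has C7-O9 measuring 1.57 Å at the transition state; the forecast of 1.95 Å for C7-O9 is 0.38 Å longer than the calculated value. Beyond it stands C7-O9 measuring 1.35 Å at the product end of the path. For the ring bond the path has C5-C7 measuring 1.45 Å at the reactant end of the path and C5-C7 measuring 1.72 Å at the transition state. The bond to the hydroxyl oxygen shows C8-O9 measuring 1.35 Å at the reactant end of the path and C8-O9 measuring 1.72 Å at the transition state.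

How far has each bond come? By bond order is meant the Wiberg bond order in the IAO basis, by charge the IAO charge, at B3LYP-D3(BJ)/def2-SVP. For the two new bonds, the bond order of C5-C8 at the transition state, 0.22, is smaller than that of C7-O9, 0.63. For the two bonds that break, the bond order of C5-C7 at the transition state, 0.50, and that of C8-O9, 0.50, are about the same. Charge crosses between the molecules as well: partner B has given up 0.19 e of charge at the transition state, and partner A has taken up 0.19 e of charge at the transition state. On the scale of the whole change, C5-C8 has made 23% of its change in bond order at the transition state, and C7-O9 has made 61% of its change in bond order. Of the bonds that break, C5-C7 has made 47% of its change in bond order, and C8-O9 has made 55% of its change in bond order. On average the four forming and breaking bonds stand at 46% of their change in bond order. The blind forecast that the transition state would be central holds: the saddle point is central.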